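Let us begin with what the forecaster could see: the structures, the bonds that change, the level, the medium and the question asked. What it could not see is any number of the calculation. So we put on the board exactly what it had, the step `COc1ccccc1[N+:5]#[C-:7].Cl[c:10]1[n:2][n:3][c:11](Cl)[n:1][n:8]1>>COc1ccccc1[N:5]=[C:7]1[C@:10]2(Cl)[N:2]=[N:3][C@@:11]1(Cl)[N:1]=[N:8]2`. As drawn, from left to right, this step is a [4+1] cycloaddition of an isocyanide to a 1,2,4,5-tetrazine. To keep the two molecules apart by name, partner A is `[C-:7]#[N+:5]c1ccccc1OC`, which bears N5 and C7, and partner B is `Cl[c:10]1[n:2][n:3][c:11](Cl)[n:1][n:8]1`, which bears N1, N2, N3, N8, C10 and C11.

Let us read the drawing slowly. C7 is the terminal carbon of the isocyanide and is bound to N5, and N5 carries the aryl ring with its ortho methoxy group. In partner B the six-membered ring holds C10 and C11 opposite each other, each with a chlorine. Two bonds form, C7-C10 and C7-C11, so C7 becomes a one-atom bridge across the ring. In the drawn product, the C7-N5 triple bond has become a double bond, N8-N1 and N3-N2 are double bonds, and C10 and C11 are each joined to two nitrogens by single bonds.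

Now the reasoning from those structures. The forecaster reasoned that four ring nitrogens and two chlorines would make partner B strongly electrophilic. It pictured C7 as a bridge that would use its lone pair on one ring carbon and its empty orbital on the other. The forecaster expected one concerted event, with the bond to C10 the shorter and the bond to C11 lagging. It argued that two new carbon-carbon bonds would more than repay what the ring would give up. It concluded that the transition state should come early, with both forming bonds still long. From this the forecaster inferred one value for the barrier and one distance for each forming bond.

Now we open the optimised saddle point and take one distance at a time. We begin at C10, where the structure has a C7-C10 distance of 2.01 Å at the transition state. The forecast of 2.02 Å for C7-C10 turned out 0.01 Å too long, which counts as a hit. Then we go across the ring to C11, and there the calculation shows a C7-C11 distance of 2.11 Å. For that distance, the forecast of 2.50 Å for C7-C11 turned out 0.39 Å too long.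

Distances alone leave the bonding unread, so we need a scale, and here it is: charges are IAO charges and bond orders are Wiberg bond orders in the IAO basis, at B3LYP-D3(BJ)/def2-SVP. The two forming bonds carry a bond order of 0.40 for C7-C10 at the transition state and a bond order of 0.32 for C7-C11. At the isocyanide end we find a bond order of 2.45 for C7-N5. Inside the ring, the two nitrogen-nitrogen bonds stand with a bond order of 1.58 for N8-N1 and a bond order of 1.59 for N3-N2. Around C10 we find a bond order of 1.19 for C10-N8 and a bond order of 1.19 for C10-N2. Around C11 stand a bond order of 1.21 for N1-C11 and a bond order of 1.21 for C11-N3. Put on the scale of the whole path, C7-C10 stands at 46% of its change in bond order, and C7-C11 stands at 39% of its change in bond order. On average the two forming bonds stand at 42% of their change in bond order. Where along the path does that put the saddle point? The blind forecast that the transition state would be early does not hold: the transition state is central.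

What about the frontier orbitals of the two partners? The gap from the HOMO of partner A to the LUMO of partner B at B3LYP-D3(BJ)/def2-SVP, 2.8 eV, is smaller than the gap from the HOMO of partner B to the LUMO of partner A at B3LYP-D3(BJ)/def2-SVP, 6.0 eV. Let us look at the charge next. Partner A has given up 0.25 e of charge at the transition state, and partner B has taken up 0.25 e of charge at the transition state. On C7 we start at a charge of -0.10 e on C7 at the reactant end of the path and arrive at a charge of 0.08 e on C7 at the transition state.

That leaves the energy, and we fix the convention before writing any of it down: unless the sentence names something else, read every energy as electronic energy at ωB97M-V/def2-TZVP on geometries from B3LYP-D3(BJ)/def2-SVP in the gas phase and every barrier as measured from the separated molecules. We split the climb into its parts. Partner A asks for 0.7 kcal/mol of electronic energy to distort partner A into its transition-state shape at B3LYP-D3(BJ)/def2-SVP in the gas phase. Partner B asks for 29.9 kcal/mol of electronic energy to distort partner B into its transition-state shape at B3LYP-D3(BJ)/def2-SVP in the gas phase. Against these two costs stands an electronic interaction energy of -23.2 kcal/mol between the two distorted partners at the transition state at B3LYP-D3(BJ)/def2-SVP in the gas phase. The 0.7 kcal/mol of electronic energy to distort partner A, the 29.9 kcal/mol of electronic energy to distort partner B and the electronic interaction energy of -23.2 kcal/mol between them add up to the barrier of 7.4 kcal/mol in electronic energy above the separated molecules at B3LYP-D3(BJ)/def2-SVP in the gas phase. For the height we came to ask about, the calculation arrives at a barrier that comes to 12.4 kcal/mol above the separated molecules, in electronic energy at ωB97M-V/def2-TZVP//B3LYP-D3(BJ)/def2-SVP in the gas phase. The blind forecast of 15.0 kcal/mol for the barrier in electronic energy above the separated molecules at ωB97M-V/def2-TZVP//B3LYP-D3(BJ)/def2-SVP in the gas phase turned out 2.6 kcal/mol too high.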